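Question: for the step `C[C@H:8]1[CH:1]=[C:7](c2cc(F)cc(F)c2)[CH2:6][C:3](=O)[O:9]1>>C/[CH:8]=[CH:1]\[C:7](c1cc(F)cc(F)c1)=[CH2:6].O=[C:3]=[O:9]`, how high is the barrier at each of five levels of theory, and what does each change of level do to it?

Two bonds of the ring have to break, C6-C3 and C8-O9. No two atoms that were apart become joined, so what has to be made is bond order. C6-C7 rises to a double bond, C1-C8 rises to a double bond and O9-C3 rises to a double bond, while C7-C1 drops to a single bond. The reactant is a six-membered ring of C8, C1, C7, C6, C3 and O9, with a methyl group on C8, a difluorophenyl group on C7 and a carbonyl oxygen on C3. C3, O9 and the carbonyl oxygen leave as carbon dioxide. The four carbons C6, C7, C1 and C8 remain as the diene, still carrying the methyl group on C8 and the difluorophenyl group on C7.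

As drawn, from left to right, this step is a retro-hetero-Diels-Alder loss of carbon dioxide from a 3,6-dihydro-2-pyranone to a diene.

The saddle point of this step and the minima on both sides were optimised at B3LYP-D3(BJ)/def2-SVP in gas phase, and each of the four other levels is a single point on those geometries. Two questions are open. What does going from the geometry's own level to each other level do to the barrier? And what height does the barrier have at each level? Unless something else is named, an energy here is an electronic energy at B3LYP-D3(BJ)/def2-SVP in the gas phase, and a barrier is counted from the reactant at its lowest located minimum.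

One level keeps the functional of the geometry and changes the basis set. In electronic energy in the gas phase, the change from B3LYP-D3(BJ)/def2-SVP to B3LYP-D3(BJ)/6-31G(d)//B3LYP-D3(BJ)/def2-SVP moves the barrier, counted from the reactant at its lowest located minimum, by 1.0 kcal/mol, which counts as about the same. The next level differs in both functional and basis set. In electronic energy in the gas phase, the change from B3LYP-D3(BJ)/def2-SVP to M06-2X/6-311+G(d,p)//B3LYP-D3(BJ)/def2-SVP raises the barrier, counted from the reactant at its lowest located minimum, by 6.7 kcal/mol. The last two levels share one basis set and differ from each other in functional. In electronic energy in the gas phase, the change from B3LYP-D3(BJ)/def2-SVP to ωB97M-V/def2-TZVP//B3LYP-D3(BJ)/def2-SVP raises the barrier, counted from the reactant at its lowest located minimum, by 6.5 kcal/mol. The remaining level comes now. In electronic energy in the gas phase, the change from B3LYP-D3(BJ)/def2-SVP to ωB97X-D/def2-TZVP//B3LYP-D3(BJ)/def2-SVP raises the barrier, counted from the reactant at its lowest located minimum, by 5.1 kcal/mol.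

For the heights themselves, with the geometry's own level at the head and the others in the same order, the barrier in electronic energy above the reactant at its lowest located minimum in the gas phase, always with the saddle point and the minima on both sides as optimised at B3LYP-D3(BJ)/def2-SVP, comes to 43.0 kcal/mol at B3LYP-D3(BJ)/def2-SVP, 42.1 kcal/mol at B3LYP-D3(BJ)/6-31G(d), 49.8 kcal/mol at M06-2X/6-311+G(d,p), 49.5 kcal/mol at ωB97M-V/def2-TZVP and 48.2 kcal/mol at ωB97X-D/def2-TZVP.

Now the two sides of the step, with `C[C@H]1C=C(c2cc(F)cc(F)c2)CC(=O)O1` on the left and `C=C(/C=C\C)c1cc(F)cc(F)c1` and `O=C=O` on the right. Read from left to right, the step comes with a reaction energy of 6.5 kcal/mol in electronic energy between the separate, relaxed molecules of the two sides at B3LYP-D3(BJ)/def2-SVP in the gas phase. Beside it stands a reaction energy of 7.3 kcal/mol in electronic energy between the separate, relaxed molecules of the two sides at B3LYP-D3(BJ)/6-31G(d)//B3LYP-D3(BJ)/def2-SVP in the gas phase. The calculation continues with a reaction energy of 5.4 kcal/mol in electronic energy between the separate, relaxed molecules of the two sides at M06-2X/6-311+G(d,p)//B3LYP-D3(BJ)/def2-SVP in the gas phase. Next comes a reaction energy of 5.8 kcal/mol in electronic energy between the separate, relaxed molecules of the two sides at ωB97M-V/def2-TZVP//B3LYP-D3(BJ)/def2-SVP in the gas phase. The list closes with a reaction energy of 3.7 kcal/mol in electronic energy between the separate, relaxed molecules of the two sides at ωB97X-D/def2-TZVP//B3LYP-D3(BJ)/def2-SVP in the gas phase.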